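`CCC(=O)/[CH:8]=[CH:9]/[CH2:1][O:7][C:2](C)=[CH2:5]`

C5-C8 forms. O7-C1 breaks. Those are the two events I have to account for, so I start there. The reactant is `CCC(=O)/[CH:8]=[CH:9]/[CH2:1][O:7][C:2](C)=[CH2:5]`. I trace the chain: C5, C2, O7, C1, C9, C8. Six atoms in a row, and the two ends are C5 and C8. The ethyl ketone hangs on C8, the methyl group on C2.

Now the bonds in between. C5-C2 drops to a single bond. C2-O7 rises to a double bond, which makes a new ketone. C9-C8 drops to a single bond. C1-C9 rises to a double bond, which leaves a vinyl group on C8. I write the product: `CCC(=O)[C@@H:8]([CH2:5][C:2](C)=[O:7])[CH:9]=[CH2:1]`. C8 now carries four different groups and is a stereocentre. Good, the bookkeeping closes.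

What does the saddle point look like? The reacting atoms form a ring of six atoms there, in a chair shape. That geometry, and those of the minima on both sides, were optimised at B3LYP-D3(BJ)/def2-SVP. Every other level I consult is a single point on those geometries.

Now the open questions. How high is the barrier? How far does the number differ from one level to another? Which way does each shift go?

I fix my convention: unless something else is named, an energy here is an electronic energy at B3LYP-D3(BJ)/def2-SVP in the gas phase, and a barrier is counted from the reactant at its lowest located minimum.

Shifts come ahead of the barriers themselves. I take the levels by name, one family after another, and commit to each before moving on. I begin with the two of one family: going from B3LYP-D3(BJ)/def2-SVP to M06-2X/6-311+G(d,p)//B3LYP-D3(BJ)/def2-SVP, in electronic energy in the gas phase, raises the barrier, counted from the reactant at its lowest located minimum, by 5.3 kcal/mol. Its partner with the other basis set is next: going from B3LYP-D3(BJ)/def2-SVP to M06-2X/6-31G(d)//B3LYP-D3(BJ)/def2-SVP, in electronic energy in the gas phase, raises the barrier, counted from the reactant at its lowest located minimum, by 5.9 kcal/mol. I note both and move on. The next family has one entry: going from B3LYP-D3(BJ)/def2-SVP to PBE0-D3(BJ)/def2-TZVP//B3LYP-D3(BJ)/def2-SVP, in electronic energy in the gas phase, raises the barrier, counted from the reactant at its lowest located minimum, by 1.9 kcal/mol. Then the last family, again two entries: going from B3LYP-D3(BJ)/def2-SVP to ωB97X-D/6-311+G(d,p)//B3LYP-D3(BJ)/def2-SVP, in electronic energy in the gas phase, raises the barrier, counted from the reactant at its lowest located minimum, by 4.6 kcal/mol. And finally, going from B3LYP-D3(BJ)/def2-SVP to ωB97X-D/def2-SVP//B3LYP-D3(BJ)/def2-SVP, in electronic energy in the gas phase, raises the barrier, counted from the reactant at its lowest located minimum, by 7.1 kcal/mol.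

That is every level covered. Now I want the barriers as such, with the geometry's own level in front and the others in the same order. Set side by side, on the geometries optimised at B3LYP-D3(BJ)/def2-SVP, the saddle point's and those of the minima on both sides, the barrier in electronic energy above the reactant at its lowest located minimum in the gas phase comes to 28.2 kcal/mol at B3LYP-D3(BJ)/def2-SVP, 33.5 kcal/mol at M06-2X/6-311+G(d,p), 34.1 kcal/mol at M06-2X/6-31G(d), 30.1 kcal/mol at PBE0-D3(BJ)/def2-TZVP, 32.8 kcal/mol at ωB97X-D/6-311+G(d,p) and 35.3 kcal/mol at ωB97X-D/def2-SVP.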